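`c1cccc2c1cc(c(o2)=O)-c1ccc(OC)c(N(C[CH:7]=[CH2:1])C(=O)COc2c(C)cc(cc2)Cl)[c:3]1`

A: Start with the groups. C3 is a bare aryl carbon, flanked by the ring carbon bearing the fused lactone substituent and the ring carbon bearing the amide nitrogen. That nitrogen carries the allyl group, with C7 as its inner alkene carbon and C1 as its terminal methylene. Here is the step: `c1cccc2c1cc(c(o2)=O)-c1ccc(OC)c(N(C[CH:7]=[CH2:1])C(=O)COc2c(C)cc(cc2)Cl)[c:3]1>>O(C)c1ccc(-c2cc3c(cccc3)oc2=O)[c:3]2[CH2:1][CH:7]CN(C(COc3ccc(cc3C)Cl)=O)c21`

B: Which bonds change?

A: C1-C3 forms and C1-C7 drops to a single bond. The product carries its radical on C7. The step is an attack of an aryl radical on an allyl group that closes a six-membered ring.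

B: What would one expect from the structures alone?

A: The forecaster reasoned that an aryl radical should be very reactive and that attack at an unsubstituted terminal carbon should be easy. It thought the alkene terminus would have to swing into the plane of the arene, and that bending the chain toward C3 would cost energy. It expected this cost to come on top of the barrier of an intermolecular addition. The forecaster expected an early transition state because the step trades a weak alkene pi bond for a strong bond to the aryl carbon. It expected the forming bond to remain long there, with the tether pulling the atoms slightly together.

B: What does the transition state look like?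

A: The saddle point has a C1-C3 distance of 2.34 Å in the transition state, beside C1-C7 at 1.34 Å at the transition state. On the forming bond, the forecast of 2.31 Å for C1-C3 came out 0.03 Å too short. The alkene bond shows C1-C7 of length 1.32 Å at the reactant end. The ring shows C1-C3 at 1.51 Å at the path's product end and C1-C7 measuring 1.49 Å at the path's product end.

B: And the energy?

A: For the energies, numbers mean gas-phase electronic energy, measured from the path's first minimum. The origin of both energies and geometries is OrbMol v2 (a neural network potential). This step has a 5.0 kcal/mol barrier. The blind forecast of 8.5 kcal/mol for the barrier was 3.5 kcal/mol too high. The path was traced from a single initial conformer.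

B: Where does it finish?

A: Its balance is a -38.1 kcal/mol reaction energy between the path's two minima. The potential approximates ωB97M-V with def2-TZVPD.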